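Student: Which bonds have to be made and broken in `C[B:6](C)[O:5][CH:8]=[CH2:2].CC(C)([N+](=O)[O-])[CH:3]=[O:9]>>CC(C)([N+](=O)[O-])[C@H:3]([CH2:2][CH:8]=[O:5])[O:9][B:6](C)C`, and what margin do I keep on a further step of the same kind?

Tutor: Two bonds have to be made, C2-C3 and B6-O9, and one has to be broken, O5-B6. The step drawn here, read from left to right, is an aldol addition of a boron enolate to an aldehyde over a ring of six in which boron passes from the enolate's oxygen to the aldehyde's. On the left stand two molecules. In the enolate `[CH2:2]=[CH:8][O:5][B:6](C)C`, the end carbon C2 is a methylene double-bonded to C8, C8 carries one hydrogen and O5, and O5 is bonded to B6, a boron with two methyl groups. The aldehyde `CC(C)([CH:3]=[O:9])[N+](=O)[O-]` has C3 double-bonded to O9; besides its hydrogen, C3 carries a carbon that bears two methyl groups and a nitro group. On the right stands one molecule, `C[B:6](C)[O:9][C@@H:3]([CH2:2][CH:8]=[O:5])C(C)(C)[N+](=O)[O-]`. C8-O5 rises to a double bond, which makes C8 an aldehyde carbon. C2-C8 drops to a single bond, and C2 is a methylene joining C8 to C3. O9-C3 drops to a single bond, and O9 links C3 to B6 and its two methyl groups. C3 carries four different groups, namely hydrogen, O9, C2 and the nitro-bearing carbon, and it is drawn as a stereocentre of one configuration.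

Each reaction energy is taken between the separate, relaxed molecules of the two sides; both levels are run on one set of geometries, from B3LYP-D3(BJ)/def2-SVP; the comparison is of electronic energies in the gas phase. The reaction energy of this step is -22.2 kcal/mol at B3LYP/def2-SVP, -30.6 kcal/mol at B3LYP-D3(BJ)/def2-SVP: the reaction energy shifts by -8.4 kcal/mol. In this class, with 70 steps counted, the same change of level shifts the reaction energy by -5.9 kcal/mol in the median, by -7.6 kcal/mol to -2.6 kcal/mol in eight of ten; this step is among those counted and lies under that span. For a further step of this class, take 5.9 kcal/mol off the value at B3LYP/def2-SVP, and the result estimates that step's reaction energy at B3LYP-D3(BJ)/def2-SVP, usually to within 3.3 kcal/mol (how far that span reaches from its median); the margin is on the shift between the two levels alone, not on how accurate either level is; in this class the margin exceeds half of the median shift (3.3 kcal/mol against 5.9 kcal/mol): eight of ten counted steps shift the same way, by anything from -7.6 kcal/mol to -2.6 kcal/mol, so the rule gives the direction rather than the size. Worked on this step, -22.2 kcal/mol less 5.9 kcal/mol makes -28.1 kcal/mol; the value computed at B3LYP-D3(BJ)/def2-SVP is -30.6 kcal/mol; the difference, 2.5 kcal/mol, is inside the margin; without the median shift the two values lie 8.4 kcal/mol apart; a step beyond the span's end nearer the median can still lie inside the margin, which is the span's longer side.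

How often such an estimate holds was counted on some computed cases of the class; for further cases it may hold less often.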